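`COc1ccc(-c2cc[c:8](-[c:4]3[n:5][o:7][c:1](=O)[o:3]3)cn2)cc1`

A pyridine ring bears the reacting group at C8, and the ring carbon para to C8 bears a methoxyphenyl group; C8 is joined to C4, a member of a five-membered ring that runs C4, N5, O7, C1, O3. The step as drawn is `COc1ccc(-c2cc[c:8](-[c:4]3[n:5][o:7][c:1](=O)[o:3]3)cn2)cc1>>COc1ccc(-c2cc[c:8]([N:5]=[C:4]=[O:3])cn2)cc1.O=[C:1]=[O:7]`. The step drawn here, read from left to right, is a loss of carbon dioxide from a dioxazolone to an isocyanate (the Lossen type). On the left stands one molecule, the dioxazolone. In its ring, C4 is double-bonded to N5, O7 sits on N5, and C1 stands between the two ring oxygens O7 and O3 and carries an exocyclic carbonyl oxygen without a label. On the right stand two molecules. One is the isocyanate, in which C8 carries the chain of N5, C4 and O3. The other is carbon dioxide, made up of C1, O7 and the unlabelled oxygen. Three bonds are gone on the product side: C8-C4, the link between the pyridine ring and the dioxazolone ring; N5-O7, the nitrogen-oxygen bond of that ring; and C1-O3, which tied the carbonyl carbon to the oxygen on C4. One new bond stands there, C8-N5, between the pyridine carbon and the former ring nitrogen. C4-O3 rises to a double bond, and O7-C1 rises to a double bond. The pyridine nitrogen stands one ring carbon away from C8, and the methoxy group stands para on the phenyl ring. None of the labelled atoms carries a hydrogen. In this class one molecule becomes two; geometries, harmonic frequencies and energies are all computed at B3LYP-D3(BJ)/def2-SVP in the gas phase; both reaction energies are taken between the separate, relaxed molecules of the two sides, the reactant side's energy being taken off the product side's; each species counts as an ideal gas at 1 atm, 298.15 K. For this step the calculation gives a reaction energy of -40.7 kcal/mol in electronic energy and of -55.0 kcal/mol in free energy: its correction is -14.3 kcal/mol. By itself the entropy term is -12.8 kcal/mol: each of the two products has translation and rotation of its own, where the one reactant had a single share; the rest of the correction, -1.5 kcal/mol, is zero-point energy and thermal enthalpy. Across all classes, over 8,144 computed steps in which one molecule becomes two (none larger than 24 non-hydrogen atoms), the correction has a median of -15.1 kcal/mol, and four in five lie between -17.1 kcal/mol and -13.3 kcal/mol; for a step whose class is not counted, that gives: electronic reaction energy less 15.1 kcal/mol, margin 2.0 kcal/mol. That margin comes from the steps counted, most of which lose a small molecule, and does not hold for every class: many steps that split a molecule take off about 18 kcal/mol. For the 256 steps counted in this class alone the correction has a median of -14.1 kcal/mol and spans -14.6 kcal/mol to -13.7 kcal/mol in four cases of five; this step lies inside that range. On a further step of the class the estimate of the reaction energy in free energy is its electronic reaction energy less 14.1 kcal/mol, give or take 0.5 kcal/mol, that range's farthest reach from its median; neither margin says how accurate a reaction energy is at this level: each measures the spread of the correction. On this step, by the count of molecules alone, -40.7 kcal/mol less 15.1 kcal/mol gives -55.8 kcal/mol, 0.8 kcal/mol from the computed -55.0 kcal/mol: inside the count's margin of 2.0 kcal/mol. The class's rule yields -40.7 kcal/mol less 14.1 kcal/mol, that is -54.8 kcal/mol, and leaves 0.2 kcal/mol to the computed -55.0 kcal/mol: inside the class's margin of 0.5 kcal/mol; here the class's rule comes nearer.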